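`C=N[N:7](N)/[CH:1]=[CH:9]/C=O`

Which bonds have to be made and broken between N7, C9 and C1? Read them off the reaction as drawn: `C=N[N:7](N)/[CH:1]=[CH:9]/C=O>>C=N[N@@+:7]1(N)[C@@H:9](C=O)[CH-:1]1`. The bonds that change in this step: a carbon-nitrogen bond forms and a carbon-carbon double bond becomes a single bond; the members of its class, steps that start from one molecule, drawn from a public data set and recomputed here, share this pattern. For the class it counts which bonds change and which of them share an atom, nothing else in the molecule; no member has more than 10 non-hydrogen atoms.

Now take the reactant. What is N7? It is a neutral nitrogen with three neighbours: an amino group, a second nitrogen that carries a double bond to a methylene carbon, and C1. And C1? It bears one hydrogen, and a double bond, drawn trans, joins it to C9. What does C9 carry? It has one hydrogen and a formyl group. You therefore have N7 on one end of the carbon-carbon double bond and the formyl group on the other.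

Which atoms take part in the change? You need only N7, C1 and C9. N7-C9 forms, and C1-C9 drops to a single bond. The bond from N7 to C1 is there on both sides of the arrow.

What is new in the product? It has a three-membered ring of one nitrogen and two carbons. N7 now bears a formal positive charge, and C9 is its new neighbour. C1 bears one hydrogen and a formal negative charge. C9 bears one hydrogen and the formyl group, and both N7 and C9 are drawn as stereocentres.

Measured from the minimum at the reactant end of the path, the two barriers share one level, B3LYP-D3(BJ)/def2-SVP, which also gave geometries and harmonic frequencies; the gas counts as ideal, 1 atm, 298.15 K; in this class one molecule passes through the saddle point. A free energy of activation holds more than the electronic barrier: the changes in zero-point energy and thermal enthalpy, and the entropy change times minus the temperature. This step has an electronic barrier of 89.0 kcal/mol; in free energy it stands at 86.6 kcal/mol: a correction of -2.4 kcal/mol. 77 of this class's steps give a median correction of -1.3 kcal/mol; their middle four fifths span -2.6 kcal/mol to 0.0 kcal/mol; the step told here lies inside that range. An estimate for a further step of the class: its electronic barrier with 1.3 kcal/mol taken off, give or take 1.3 kcal/mol; at least four counted steps in five bear that out. Here: 89.0 kcal/mol less 1.3 kcal/mol leaves 87.7 kcal/mol, against 86.6 kcal/mol computed: 1.1 kcal/mol apart, inside the margin.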